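I start with what the forecaster could see: the drawn structures and the bonds that change. It could see no number of the calculation. I take the same view and look at the step as drawn.

`O=[N+]([O-])/[CH:1]=[CH:4]\[CH2:5][O:6][C:2](C(F)(F)F)=[NH:9]>>O=[N+]([O-])[C@@H:1]([NH:9][C:2](C(F)(F)F)=[O:6])[CH:4]=[CH2:5]`

I read the left side atom by atom. C1 carries the nitro group and is double-bonded to C4. C4 is joined to C5, C5 to O6, and O6 to C2. C2 carries the trifluoromethyl group and is double-bonded to N9. Now the right side. N9 is bonded to C1, and C1 keeps the nitro group. C2 is double-bonded to O6, and the alkene now lies between C4 and C5. That settles the bookkeeping. N9-C1 forms. O6-C5 breaks. C2-O6 rises to a double bond, and C5-C4 rises to a double bond. N9-C2 drops to a single bond, and C4-C1 drops to a single bond.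

The step drawn here, read from left to right, is a [3,3]-sigmatropic rearrangement of an allylic imidate to an amide (the Overman type).

I follow the forecaster's reasoning next, one group at a time. The forecaster reasoned that the nitro group would pull electron density out of the alkene. It mistook C1 for the electrophilic carbon, which in this nitroalkene is C4, and reasoned that N9 would be the nucleophilic end. It expected N9-C1 to be somewhat shorter at the transition state than in a generic case. The forecaster thought the trifluoromethyl group would make O6 a better leaving partner. It expected O6-C5 to be stretched a bit more than in a typical case. The forecaster judged that both groups would lower the barrier. It assumed that the lost conjugation of the nitro group would offset this only in part. A barrier a little below the generic value was what it expected. The forecaster concluded that the transition state would be central.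

That is the whole forecast. I now go to the calculation, and I begin with energies. For these, unless the sentence names something else, read every energy as free energy (low modes after Grimme, 1 M) at ωB97M-V/def2-TZVP on geometries from B3LYP-D3(BJ)/def2-SVP in the gas phase and every barrier as measured from the reactant at its lowest located minimum.

I settle the two ends of the step. Between them the calculation places a reaction energy that comes to -17.3 kcal/mol between the reactant and the product, each at its lowest located minimum, in free energy (low modes after Grimme, 1 M) at ωB97M-V/def2-TZVP//B3LYP-D3(BJ)/def2-SVP in the gas phase.

Now the climb. In the calculation, on the geometries optimised at B3LYP-D3(BJ)/def2-SVP, the saddle point's and those of the minima on both sides, the barrier in free energy (low modes after Grimme, 1 M) above the reactant at its lowest located minimum in the gas phase comes to 36.3 kcal/mol at B3LYP-D3(BJ)/def2-SVP, 42.3 kcal/mol at M06-2X/6-311+G(d,p), 43.5 kcal/mol at M06-2X/def2-TZVP, 42.1 kcal/mol at ωB97X-D/6-311+G(d,p) and 41.9 kcal/mol at ωB97M-V/def2-TZVP. On the height of the climb, the blind forecast of 25.0 kcal/mol for the barrier in free energy (low modes after Grimme, 1 M) above the reactant at its lowest located minimum at ωB97M-V/def2-TZVP//B3LYP-D3(BJ)/def2-SVP in the gas phase was 16.9 kcal/mol too low.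

I check the medium next. The barrier, counted from the reactant at its lowest located minimum, moves by 0.2 kcal/mol on the way from the gas phase into the SMD (solvation model based on density) continuum model of acetonitrile, at B3LYP-D3(BJ)/def2-SVP, in electronic energy: the two values count as about the same. For the other solvent, the barrier, counted from the reactant at its lowest located minimum, moves by 0.1 kcal/mol on the way from the gas phase into the SMD (solvation model based on density) continuum model of toluene, at B3LYP-D3(BJ)/def2-SVP, in electronic energy: the two values count as about the same.

Now the path itself. The path runs in one stage. The reacting atoms form a ring of six atoms at the transition state, and the ring is a chair.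

I take the forming bond now. The optimised product has an N9-C1 distance of 1.42 Å at the product end of the path, and the saddle point has an N9-C1 distance of 2.06 Å at the transition state. The forecast of 1.98 Å for N9-C1 was 0.08 Å too short, which counts as a hit.

Then the breaking bond. The optimised reactant has an O6-C5 distance of 1.43 Å at the reactant end of the path, and the saddle point has an O6-C5 distance of 1.89 Å at the transition state. The forecast of 2.08 Å for O6-C5 was 0.19 Å too long.

Lengths alone leave one question open: how far has each bond come? I need a measure for that. Here, by bond order is meant the Wiberg bond order in the IAO basis, by charge the IAO charge, at B3LYP-D3(BJ)/def2-SVP. The saddle point carries a bond order of 0.38 for N9-C1 at the transition state and a bond order of 0.44 for O6-C5. On the oxygen side of the ring I read a bond order of 1.37 for C2-O6 and a bond order of 1.52 for N9-C2. On the carbon side I read a bond order of 1.37 for C5-C4 and a bond order of 1.45 for C4-C1.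

I put those on a scale from reactant to product. N9-C1 has covered 36% of the way to its product bond order, and O6-C5 has covered 53% of the way to its product bond order. On average the two forming and breaking bonds stand at 44% of their change in bond order. The calculation also assigns a synchronicity of 0.82 at the transition state.

One item remains, the look of the saddle point. Here, the blind forecast that the transition state would be central holds: this is a central transition state.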